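Question: when `[S-][N+]#Cc1ccccc1` adds to `C=Cc1ccsc1`, which of the two possible rings has the lower barrier, and by how much?

The answer starts from the labelled structures, `c1ccc([C:4]#[N+:9][S-:5])cc1` and `c1cc([CH:1]=[CH2:8])cs1`. In the nitrile partner a phenyl ring sits on C4, N9 carries the formal positive charge, and the terminal S5 carries the formal negative charge. The reacting ends of this partner are therefore C4 and S5, with N9 between them. In the alkene partner a thienyl ring sits on C1, which also holds one hydrogen, while C8 is a bare methylene end. The sulfur of the thiophene ring stands apart from all of this and is a different atom from S5.

Each partner has two reacting ends, so the two can meet in two orientations. Two bonds form on either path, and each product is a five-membered ring with sulfur and nitrogen side by side. The substituted carbon at carbon path is `c1ccc([C:4]#[N+:9][S-:5])cc1.c1cc([CH:1]=[CH2:8])cs1>>c1ccc([C:4]2=[N:9][S:5][CH2:8][C@H:1]2c2ccsc2)cc1`. Here C4-C1 forms and S5-C8 forms, which puts the phenyl and thienyl groups on the neighbouring ring carbons C4 and C1. The substituted carbon at sulfur path is `c1ccc([C:4]#[N+:9][S-:5])cc1.c1cc([CH:1]=[CH2:8])cs1>>c1ccc([C:4]2=[N:9][S:5][C@H:1](c3ccsc3)[CH2:8]2)cc1`. Here C4-C8 forms and S5-C1 forms, which leaves the methylene C8 between C4 and C1 and joins the thienyl-bearing carbon to S5. On both paths C1-C8 drops to a single bond, and C4-N9 is drawn triple on the left and double on the right.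

From the structures alone, a forecaster made a case for one orientation. The forecaster reasoned that the largest lobe of the alkene's highest occupied orbital would lie on C8. It reasoned that the dipole's lowest empty orbital would be concentrated on C4, and that these two atoms would pair up. The forecaster argued that the carbon-carbon bond would form ahead of the carbon-sulfur bond. It thought that the thienyl ring could then delocalize the partial charge left on C1, and that the bare C8 would have no such help on the rival path. The forecaster reasoned that joining C1 to C4 would bring two aryl groups onto adjacent ring positions. It judged that the long, soft carbon-sulfur bond would tolerate the substituted carbon with less trouble. The forecaster expected that the substituted carbon at sulfur path would have the lower barrier. The forecaster reasoned that the gap would be held down by a thienyl group that should activate only moderately and by dipole ends that should differ only slightly.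

What follows is electronic energy at ωB97M-V/def2-TZVP on geometries from B3LYP-D3(BJ)/def2-SVP in the gas phase, with each barrier counted from the separated molecules, wherever nothing else is named. The blind forecast that the substituted carbon at sulfur path would have the lower barrier does not hold: the barrier in electronic energy above the separated molecules at ωB97M-V/def2-TZVP//B3LYP-D3(BJ)/def2-SVP in the gas phase on the substituted carbon at carbon path, 6.6 kcal/mol, is lower than that on the substituted carbon at sulfur path, 8.9 kcal/mol. On the size of the gap, the blind forecast of 2.5 kcal/mol for the gap by which the substituted carbon at sulfur path would lie below the other, both barriers taken in electronic energy above the separated molecules at ωB97M-V/def2-TZVP//B3LYP-D3(BJ)/def2-SVP in the gas phase, came out 4.8 kcal/mol too large.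

In the calculation, the barrier in electronic energy above the separated molecules at ωB97M-V/def2-TZVP//B3LYP-D3(BJ)/def2-SVP in the gas phase of the substituted carbon at carbon path lies 2.3 kcal/mol below that of the substituted carbon at sulfur path. The substituted carbon at carbon path is favoured over the substituted carbon at sulfur path, of the paths computed.

What sets the two saddle points apart comes next, one path at a time. The bond orders are of Wiberg's kind, in the IAO basis, at B3LYP-D3(BJ)/def2-SVP. The optimised saddle point with the thienyl-bearing carbon at C4 shows lengths of 2.25 Å for C4-C1 and 2.54 Å for S5-C8 at the transition state of the substituted carbon at carbon path. Its rival, with that carbon at sulfur, shows lengths of 2.23 Å for C4-C8 and 2.89 Å for S5-C1 at the transition state of the substituted carbon at sulfur path. Now the progress of the forming bonds: the mean share of their change in bond order that the two forming bonds have made at the transition state of the substituted carbon at carbon path, 33%, is larger than that at the transition state of the substituted carbon at sulfur path, 25%. For the balance between the two bonds, the synchronicity at the transition state of the substituted carbon at sulfur path, 0.83, is smaller than that at the transition state of the substituted carbon at carbon path, 0.89. As for the place of the saddle points along the path, the transition state is early in both paths.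

For the two rings as finished products, the reaction energy in electronic energy between the separate, relaxed molecules of the two sides at ωB97M-V/def2-TZVP//B3LYP-D3(BJ)/def2-SVP in the gas phase on the substituted carbon at sulfur path, -50.4 kcal/mol, and that on the substituted carbon at carbon path, -50.2 kcal/mol, are about the same. Finally, for the two barriers, the barrier in electronic energy above the separated molecules at B3LYP-D3(BJ)/def2-SVP in the gas phase on the substituted carbon at sulfur path, 3.7 kcal/mol, and that on the substituted carbon at carbon path, 3.2 kcal/mol, are about the same.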